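The ring in which the bonds change, six reacting atoms at the saddle point, belongs to this reaction: `O=[C:4]1N[C:1]1(CO)[OH:6].C=[C:5]=[CH2:9]>>C=[C:5]([C:4](=O)N[C:1](CO)=[O:6])[CH3:9]`. This step is classed by the bonds that change in it: a carbon-carbon bond forms, a carbon-hydrogen bond forms, a carbon-carbon bond breaks, a hydrogen-oxygen bond breaks, a carbon-oxygen single bond becomes a double bond and a carbon-carbon double bond becomes a single bond; the other members are steps that start from two molecules, taken from a public data set and computed anew, that share this pattern. Of a structure only the changing bonds, and which of them have an atom in common, decide on membership; 10 non-hydrogen atoms is the largest member's size. One molecule is a three-membered ring made of C1, C4 and a nitrogen that bears one hydrogen. C4 is a carbonyl carbon, with a double bond to an oxygen outside the ring. C1 bears no hydrogen and has four non-hydrogen neighbours: C4, the ring nitrogen, the hydroxyl oxygen O6 and the carbon of a hydroxymethyl group. H6 is the hydrogen of that hydroxyl group. The other molecule is allene, three carbons in a row joined by two double bonds. C5 is the central carbon and bears no hydrogen. C9 is one end carbon, the other end carbon has no label, and each end bears two hydrogens. H6 passes from one molecule to the other: the O6-H6 bond breaks and the C9-H6 bond forms. The C4-C1 bond, which joins the carbonyl carbon to the carbon with the hydroxyl group, breaks and opens the three-membered ring. The C4-C5 bond forms and joins the two molecules. C1-O6 rises to a double bond, and C9-C5 drops to a single bond. The product is an open chain with its nitrogen between the carbonyl carbons C4 and C1. C1 bears the carbonyl oxygen O6 and the hydroxymethyl group. C5 bears C4, the methyl carbon C9 and a double bond to the unlabelled methylene carbon. One level throughout, B3LYP-D3(BJ)/def2-SVP, geometries and harmonic frequencies included; 298.15 K, ideal gases at 1 atm each; in this class two molecules meet at the saddle point; each barrier is taken from the separated molecules. Zero-point energy, thermal enthalpy and entropy all change on the way up; the first two changes, and minus the temperature times the third, make the electronic barrier a free energy of activation. This step's barrier: 31.1 kcal/mol in electronic energy, 39.1 kcal/mol in free energy; the correction is +8.0 kcal/mol. Two molecules become one unit at the saddle point, so free motion turns into vibration: the entropy term alone comes to +10.4 kcal/mol. 67 of this class's steps give a median correction of +9.3 kcal/mol; their middle four fifths span +7.6 kcal/mol to +10.8 kcal/mol; the step told here lies inside that range. On a further step of the class add 9.3 kcal/mol to the electronic barrier and keep a margin of 1.7 kcal/mol: that held in at least four of five counted steps. 31.1 kcal/mol plus 9.3 kcal/mol makes 40.4 kcal/mol; computed: 39.1 kcal/mol; the gap, 1.3 kcal/mol, lies inside the margin. This step's electronic barrier is better taken from ωB97M-V/def2-TZVP, which on the same geometries gives 41.8 kcal/mol.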